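The bonds to be made and broken can be read from the labels in this reaction: `CC(=O)c1ccc([C:3]2=[C:6](C#N)[C@@H:8]3O[C@H:9]2[CH:7]=[CH:4]3)cc1>>CC(=O)c1ccc(-[c:3]2[c:6](C#N)[cH:8]o[cH:9]2)cc1.[CH:4]#[CH:7]`. The step drawn here, read from left to right, is a retro-Diels-Alder loss of an alkyne from a 7-oxanorbornadiene to a furan.

The reactant `CC(=O)c1ccc([C:3]2=[C:6](C#N)[C@H:8]3[CH:4]=[CH:7][C@@H:9]2O3)cc1` is a bicycle built on a six-membered carbon ring of C3, C6, C8, C4, C7 and C9, with one oxygen bridging C8 and C9. These two bridgehead carbons each bear one hydrogen as well as that oxygen. The frame holds two carbon-carbon double bonds, C6-C3 and C7-C4. The first of these carries the substituents: C3 bears a phenyl ring with an acetyl group para to the point of attachment, and C6 bears a cyano group. The other is unsubstituted, with one hydrogen on each of C7 and C4. C4 is tied to C8, and C7 is tied to C9.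

Two bonds break: C8-C4 and C9-C7. No pair of atoms that stands apart in the reactant becomes bonded, so all the new bonding lies between atoms that are already neighbours. C8-C6 rises to a double bond, and C3-C9 rises to a double bond. C6-C3 drops to a single bond. C7-C4 rises to a triple bond, and that unit leaves as ethyne, `C#C`, with one hydrogen on each carbon. What remains is the furan `CC(=O)c1ccc(-[c:3]2[cH:9]o[cH:8][c:6]2C#N)cc1`, a five-membered ring of the oxygen with C8, C6, C3 and C9. Its neighbouring ring carbons C3 and C6 bear the aryl group and the cyano group, and C8 and C9 each bear a hydrogen.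

Barriers from the reactant at its lowest located minimum, in electronic energy, in the gas phase, on geometries optimised at B3LYP-D3(BJ)/def2-SVP. At B3LYP-D3(BJ)/def2-SVP this step's barrier is 39.9 kcal/mol, at ωB97M-V/def2-TZVP 43.5 kcal/mol: a move by +3.6 kcal/mol. Over 153 steps of the class, computed alike, that change has a median of +5.4 kcal/mol; its middle eight tenths run from +3.9 kcal/mol to +7.1 kcal/mol: this step lies under the lower end of that span. A next step of this class computed alike: its barrier at B3LYP-D3(BJ)/def2-SVP plus the class's median, give or take 1.7 kcal/mol, is what to expect at ωB97M-V/def2-TZVP: it held in eight of ten or more of these steps. On this step itself 39.9 kcal/mol with the median added gives 45.3 kcal/mol, 1.8 kcal/mol from the 43.5 kcal/mol at ωB97M-V/def2-TZVP: outside that allowance.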